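Read from the labelled reaction `CC(=O)OC[C:8](=[C:9]=[O:1])[C:4](C)=[O:10].[CH2:2]=[O:5]>>CC(=O)OC[C:8]1=[C:4](C)[O:10][CH2:2][O:5][C:9]1=[O:1]`, two bonds have to be made, O10-C2 and C9-O5, and no bond has to be broken outright. On the left stand `CC(=O)OCC(=C=O)C(C)=O` and `C=O`; on the right stands `CC(=O)OCC1=C(C)OCOC1=O`. As drawn, from left to right, this step is a [4+2] cycloaddition of an alpha-oxoketene with a carbonyl compound to a 1,3-dioxin-4-one.

The four-atom component is the chain O10, C4, C8, C9 of the ketene partner. In that chain O10 is doubly bonded to C4, C4 is singly bonded to C8, and C8 is doubly bonded to C9. C9 also carries a double bond to O1, which makes it the central carbon of a ketene. The two-atom component is formaldehyde, whose C2 is doubly bonded to O5 and bears two hydrogens and no other substituent.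

The groups at the reacting atoms can be read off directly. C4 carries a methyl group, so C4 and O10 form the carbonyl of an acetyl group attached to C8. C8 carries, as its third substituent, an acetoxymethyl group: a methylene carbon separates C8 from the oxygen of an acetate ester. This branch bears no labelled atom apart from C8 and takes part in none of the bond changes. C9 has no neighbours other than C8 and O1.

O10-C2 forms at one end of the chain, joining the acetyl oxygen to the formaldehyde carbon. C9-O5 forms at the other end, joining the ketene carbon to the formaldehyde oxygen. O10-C4 drops to a single bond, C8-C9 drops to a single bond, and C2-O5 drops to a single bond. C4-C8 rises to a double bond. O1 remains drawn with a double bond to C9.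

The product has a six-membered ring. Going round it, the atoms are C8, C4, O10, C2, O5 and C9. C2 is now a methylene group standing between the two oxygens O10 and O5. C9 is now a lactone carbonyl carbon, bonded to O5 and C8 in the ring and bearing O1 outside it. C4 keeps its methyl group and C8 keeps its acetoxymethyl group, so both of these substituents now stand on the ring double bond C4-C8.

At B3LYP-D3(BJ)/def2-SVP in the gas phase: electronic energies, counted from the complex of the two partners; a bond's progress is the share made of its change in Wiberg bond order between the path's two ends. 6.4 kcal/mol up to the saddle point, -32.8 kcal/mol from end to end of the path. At the saddle point O10-C2 measures 2.16 Å (bond order 0.18) and C9-O5 measures 2.17 Å (bond order 0.17). The 136 steps of its class, computed alike, have a median of 24% for how far the two forming bonds have come at the saddle point, and eight of ten lie between 19% and 32%; here it is 17% on the mean: this step lies under the lower end of that span. Up to a reaction energy of -22.6 kcal/mol, their median, these steps make up the more downhill half, with saddle points at a median of 22%; the other half at 27%: in this class the bonds have come less far at the saddle points of the more downhill steps; this step is of the more downhill half. Beside two other classes computed alike, from the most downhill on, each with its median reaction energy and the median of how far the bonds have come at its saddle points: 31 steps of the kind a 1,3-dipolar cycloaddition of a nitrile ylide to an imine: -57.1 kcal/mol, 26%; this step's own class, 136 steps: -22.6 kcal/mol, 24%; 210 steps of the kind an electrocyclic ring opening of a cyclobutene: -9.5 kcal/mol, 45%. A next step of this step's class has 8 points to allow for around the class's median: eight of ten or more of its steps keep within that; less far the more downhill that next step is.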